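Notes to self on the ring contraction `C=[C:8]1C[N:5]=[CH:7][O:4]1>>C=[C:8]1C[N:5]1[CH:7]=[O:4]`. Start with what is drawn. The reactant `C=[C:8]1C[N:5]=[CH:7][O:4]1` is a five-membered ring. C8 is a ring carbon that carries an exocyclic methylene group, and inside the ring it is joined to O4 on one side and to a ring methylene on the other. That ring methylene is joined to N5. N5 is double-bonded to C7, which bears one hydrogen and is joined to O4. In the product `C=[C:8]1C[N:5]1[CH:7]=[O:4]` the ring has three members: C8, the ring methylene and N5. The exocyclic methylene still sits on C8, and N5 now carries a formyl group made of C7 and O4.

The bonds, then. C8-N5 forms. C8-O4 breaks. C7-O4 rises to a double bond, and C7-N5 drops to a single bond. The reacting atoms C8, O4, C7 and N5 form a ring of four atoms at the transition state.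

What would one say from the drawings alone? The forecaster reasoned that substitution at an alkene carbon such as C8 should be slow. It reasoned that the exocyclic double bond would do little for positive charge developing at C8. The product was expected to lie above the reactant in energy, and the forecaster thought that the new carbonyl would make up only part of the cost of the small ring. The forecaster concluded that the barrier should be high. For such a climb it expected a transition state close to the product in geometry. The forecaster pictured N5, C8 and O4 in one bridging arrangement, so it expected both bond changes to go simultaneously and the path to run through a single pass.

Two conventions for everything below. On energies, what follows is electronic energy at B3LYP-D3(BJ)/def2-SVP in the gas phase wherever nothing else is named, with each barrier counted from the minimum at the reactant end of the path. On bonding, by bond order is meant the Wiberg bond order in the IAO basis.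

Now walk the path from the reactant end. The place to stop is the top, and the thing to look at there is C8 between its two partners, O4 and N5: 57% into the stretch of the path in which the bonds change, the electronic energy at B3LYP-D3(BJ)/def2-SVP in the gas phase stands at 70.0 kcal/mol above the minimum at the reactant end of the path; C8-N5 is 2.11 Å long (bond order 0.40), C8-O4 is 2.41 Å long (0.17). Concerning the position of that point, the blind forecast that the transition state would be late holds: judged by how far the bond changes have come, the transition state is late. As for the sequence of the two bond changes, the forecast that the two bonds would change together along the path does not hold: along the path C8-O4 changes before C8-N5.

Next, look at the end of the stretch, where the three-membered ring is closed and O4 belongs to the formyl group: 100% into the stretch of the path in which the bonds change, the electronic energy at B3LYP-D3(BJ)/def2-SVP in the gas phase stands at 37.8 kcal/mol above the minimum at the reactant end of the path; C8-N5 is 1.48 Å long (bond order 0.95), C8-O4 is 2.58 Å long (0.01). The blind forecast that the path would run in one stage holds: the path has a single stage.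

How high is the climb? The path's own answer is a barrier in electronic energy above the minimum at the reactant end of the path at B3LYP-D3(BJ)/def2-SVP in the gas phase that comes to 70.0 kcal/mol. A single-point energy on the same geometries yields a barrier in electronic energy above the minimum at the reactant end of the path at ωB97M-V/def2-TZVP//B3LYP-D3(BJ)/def2-SVP in the gas phase that comes to 72.4 kcal/mol. On the height, the blind forecast of 50.0 kcal/mol for the barrier in electronic energy above the minimum at the reactant end of the path at B3LYP-D3(BJ)/def2-SVP in the gas phase came out 20.0 kcal/mol too low.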